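The bromo member is `Br[C:3]#[N+:9][O-:8].C[C:6](C)=[N:2]C(F)(F)F>>C[C:6]1(C)[O:8][N:9]=[C:3](Br)[N:2]1C(F)(F)F`, and the hydrogen member is `[CH:3]#[N+:9][O-:8].C[C:6](C)=[N:2]C(F)(F)F>>C[C:6]1(C)[O:8][N:9]=[CH:3][N:2]1C(F)(F)F`. One class holds both reactions shown: taken from left to right as drawn, either one is a 1,3-dipolar cycloaddition of a nitrile oxide to an imine.

In both reactions the imine on the left-hand side is the same molecule, `C[C:6](C)=[N:2]C(F)(F)F`: N2 is doubly bonded to C6, C6 carries two methyl groups, and N2 carries a trifluoromethyl group. Its partner on the left-hand side is a nitrile oxide, `[O-:8][N+:9]#[C:3]Br` in the bromo member and `[CH:3]#[N+:9][O-:8]` in the hydrogen member, a chain in which C3 is triply bonded to N9 and N9 is singly bonded to O8, with a formal positive charge on N9 and a formal negative charge on O8. The right-hand side of each reaction is one molecule, `C[C:6]1(C)[O:8][N:9]=[C:3](Br)[N:2]1C(F)(F)F` in the bromo member and `C[C:6]1(C)[O:8][N:9]=[CH:3][N:2]1C(F)(F)F` in the hydrogen member, with a five-membered ring running through C6, O8, N9, C3 and N2. The new bonds of this ring are C3-N2 and O8-C6. The triple bond C3-N9 is a double bond on the right-hand side, and N2-C6 drops to a single bond. The formal charges on N9 and O8 are gone. The one group that is changed stands on C3: bromine in the bromo member, hydrogen in the hydrogen member. C3 is itself an atom whose bonds change: on the left-hand side it is the end carbon of the nitrile oxide, and on the right-hand side it lies in the ring between N9 and N2.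

Neither the kind of energy nor the medium changes: each number is an electronic reaction energy in the gas phase; the same structures, those optimised at B3LYP-D3(BJ)/def2-SVP, are used at both levels; a difference of 1.0 kcal/mol or less is too close to call; above that, the lower reaction energy is the more negative or less positive one; right-hand side less left-hand side, taken between the separate, relaxed molecules of the two sides: that is either member's reaction energy. The bromo member has a reaction energy of -42.9 kcal/mol at B3LYP-D3(BJ)/def2-SVP, the hydrogen member one of -40.2 kcal/mol; the difference comes to 2.7 kcal/mol, and the lower value belongs to the bromo member. For the reaction energy at ωB97M-V/def2-TZVP the calculation returns -48.1 kcal/mol for the bromo member and -43.8 kcal/mol for the hydrogen member, so that the bromo member lies 4.3 kcal/mol lower. The hydrogen member's reaction energy less the bromo member's equals the energy of an exchange on paper, in which the hydrogen member's reaction runs forwards and the bromo member's backwards. The shifts from B3LYP-D3(BJ)/def2-SVP to ωB97M-V/def2-TZVP are -5.2 kcal/mol (the bromo member) and -3.6 kcal/mol (the hydrogen member); that takes the difference from +2.7 kcal/mol to +4.3 kcal/mol: a change of 1.6 kcal/mol. For 81 counted pairs from 67 reactions of the class, the median sizes are 4.7 kcal/mol for the shift of a reaction energy and 0.7 kcal/mol for the change of a difference; in eight pairs out of ten the change stays at 1.3 kcal/mol or less; ranking is possible at B3LYP-D3(BJ)/def2-SVP for 67 pairs: at ωB97M-V/def2-TZVP the ranking comes out the same in 59, opposite in none, too close to call in 8; this pair is one of the pairs counted for the class. Given a further pair from this class, estimate the difference at ωB97M-V/def2-TZVP by the one at B3LYP-D3(BJ)/def2-SVP; eight times out of ten the two lie within 1.3 kcal/mol; of the 67 ranked pairs the ranking survives in 59; for a single reaction energy the median shift is 4.7 kcal/mol: at least twice a difference's 0.7 kcal/mol; whether either level is right in itself, these counts do not say. This pair: a change of 1.6 kcal/mol in the difference, outside the 1.3 kcal/mol that covers eight pairs in ten; the ranking is the same both times: the bromo member lies lower at B3LYP-D3(BJ)/def2-SVP and at ωB97M-V/def2-TZVP.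

How often such an estimate holds was counted on some computed cases of the class; for further cases it may hold less often.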